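The opening look at `C[C:1](C)=[O+:5][O-:3].CC(C)(C)[OH:7]>>CC(C)(C)[O:7][C:1](C)(C)[O:5][OH:3]` goes to O3, which carries a formal negative charge, and to C1, the carbon double-bonded to the positively charged O5. The forecaster reasoned that O3 should be basic and that C1 should be electrophilic. As drawn, from left to right, this step is a gas-phase addition of the O-H bond of a single water or alcohol molecule across a carbonyl oxide. Partner A is `C[C:1](C)=[O+:5][O-:3]`, which bears C1, O3 and O5, and partner B is `CC(C)(C)[OH:7]`, which bears H7 and O7. Partner B offers its oxygen O7 and the hydrogen H7 on it; the bonds to be made are C1-O7 and O3-H7, and O7-H7 is the bond to be lost. C1 bears two methyl groups and O7 a tert-butyl group. In the product, O7 and O5 both sit on C1, and O5 is joined to O3, which now bears the former H7.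

The forecaster pictured a single concerted motion, with O7 attacking C1 while H7 migrates to O3. It reasoned that the two methyl groups should push electron density onto the carbonyl oxide and make C1 less electrophilic. The forecaster argued that these methyl groups would also obstruct the approach to C1. It expected the tert-butyl group on O7 to run into them during that approach. The barrier should therefore be higher than for a small alcohol adding to a small carbonyl oxide. The forecaster expected the step to run strongly downhill, since a weak carbon-oxygen double bond and a charge-separated structure should give way to strong single bonds. It concluded that the transition state should be early. At that point the proton should have started toward O3 and should still sit closer to O7, and the C1-O7 bond should be only partly formed.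

Now to the calculation. Barriers are counted from the complex of the two partners; unless something else is named they are given in free energy (harmonic, 1 M), in the gas phase, at PBE0-D3(BJ)/def2-TZVP//B3LYP-D3(BJ)/def2-SVP. For the height of this step, the calculation gives a 12.8 kcal/mol barrier in free energy (harmonic, 1 M) above the complex of the two partners at PBE0-D3(BJ)/def2-TZVP//B3LYP-D3(BJ)/def2-SVP in the gas phase. The blind forecast of 12.0 kcal/mol for the barrier in free energy (harmonic, 1 M) above the complex of the two partners at PBE0-D3(BJ)/def2-TZVP//B3LYP-D3(BJ)/def2-SVP in the gas phase came out 0.8 kcal/mol too low, which counts as a hit. The step as a whole comes with a reaction energy in free energy (harmonic, 1 M) between the minima at the two ends of the path at PBE0-D3(BJ)/def2-TZVP//B3LYP-D3(BJ)/def2-SVP in the gas phase that comes to -17.6 kcal/mol.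

The geometry comes next, beginning at the hydrogen. O7-H7 breaks in this step. In the computed path, the structure opens with O7-H7 measuring 0.99 Å at the reactant end of the path, and the saddle point has O7-H7 measuring 1.11 Å at the transition state. The forecast of 1.08 Å for O7-H7 came out 0.03 Å too short, which counts as a hit. O3-H7 forms from the same hydrogen. The path closes on O3-H7 measuring 0.98 Å at the product end of the path, and the saddle point has O3-H7 measuring 1.38 Å at the transition state. The forecast of 1.40 Å for O3-H7 came out 0.02 Å too long, which counts as a hit. O7-H7 at the transition state, 1.11 Å, is shorter than O3-H7, 1.38 Å. C1-O7 is the new bond at carbon. The optimised saddle point has C1-O7 measuring 1.99 Å at the transition state, and the path closes on C1-O7 measuring 1.42 Å at the product end of the path.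

How far have these bonds come? For that question, bond orders are Wiberg bond orders in the IAO basis and charges are IAO charges, at B3LYP-D3(BJ)/def2-SVP. The bond order of C1-O7 at the transition state, 0.35, and that of O3-H7, 0.33, are about the same. The bond to H7 that breaks stands at a bond order of 0.56 for O7-H7 at the transition state. C1-O5, drawn double in partner A, drops to a single bond in the product. The saddle point has a bond order of 1.32 for C1-O5 at the transition state.

Between the two molecules, partner B has given up 0.04 e of charge at the transition state, and partner A has taken up 0.04 e of charge at the transition state. On the oxygen of partner B, the path opens with a charge of -0.59 e on O7 at the reactant end of the path, and the saddle point has a charge of -0.50 e on O7 at the transition state. At the carbon of partner A, the same comparison sets a charge of 0.36 e on C1 at the reactant end of the path beside a charge of 0.41 e on C1 at the transition state.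

The progress of each bond can now be stated. C1-O7 has made 36% of its change in bond order. O3-H7 has made 29% of its change in bond order, and O7-H7 has made 27% of its change in bond order. At the transition state, O3-H7 and O7-H7 are about equally far along, and along the path O3-H7 and O7-H7 change together. Along the path the bonds change in one stage. The three forming and breaking bonds have made 31% of their change in bond order on average at the transition state. The blind forecast that the transition state would be early holds: this is an early transition state.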